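Look at `COc1cccc([C:6](=[O:9])[SiH2:4]C)c1>>COc1cccc([C:6][O:9][SiH2:4]C)c1` and ask what has to be made and what has to be broken. Si4-O9 forms and Si4-C6 breaks, while C6-O9 drops to a single bond. Silicon keeps its methyl group and its two hydrogens throughout. C6 keeps its bond to the ring, and in the product its one other neighbour is O9. The methoxy group on the ring stays untouched. As drawn, from left to right, this step is a 1,2-shift of silicon from carbon to oxygen in an acylsilane.

A sceptic will take no barrier for this step on trust before asking where it comes from. The level is B3LYP-D3(BJ)/def2-SVP in the gas phase, the energies are given in electronic energy and a barrier is counted from the reactant at its lowest located minimum, unless something else is named. That level is also the geometry's own: the saddle point and the minima on both sides were optimised there, and each other level named below is a single point on those geometries. Three things have to be known, then. How high is the barrier at the level that produced the structures? What do the other levels give on those same structures? And by how much does each of them differ from the geometry's own level?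

Start with the level that found the saddle point, where the calculation has a barrier of 37.5 kcal/mol above the reactant at its lowest located minimum, in electronic energy at B3LYP-D3(BJ)/def2-SVP in the gas phase. The next single point brings a barrier of 35.7 kcal/mol above the reactant at its lowest located minimum, in electronic energy at B3LYP/def2-SVP//B3LYP-D3(BJ)/def2-SVP in the gas phase. The remaining one, with another functional and another basis set, brings a barrier of 30.5 kcal/mol above the reactant at its lowest located minimum, in electronic energy at ωB97M-V/def2-TZVP//B3LYP-D3(BJ)/def2-SVP in the gas phase.

Now the other end of the step: where does the product lie against the reactant at each of these levels? The geometry's own level gives a 34.3 kcal/mol reaction energy between the reactant and the product, each at its lowest located minimum, in electronic energy at B3LYP-D3(BJ)/def2-SVP in the gas phase. The next single point gives a 32.1 kcal/mol reaction energy between the reactant and the product, each at its lowest located minimum, in electronic energy at B3LYP/def2-SVP//B3LYP-D3(BJ)/def2-SVP in the gas phase. The remaining one gives a 27.4 kcal/mol reaction energy between the reactant and the product, each at its lowest located minimum, in electronic energy at ωB97M-V/def2-TZVP//B3LYP-D3(BJ)/def2-SVP in the gas phase.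

Back to the barrier, and to the size of each difference, taken in the same order of levels. Going from B3LYP-D3(BJ)/def2-SVP to B3LYP/def2-SVP//B3LYP-D3(BJ)/def2-SVP, in electronic energy in the gas phase, lowers the barrier, counted from the reactant at its lowest located minimum, by 1.8 kcal/mol. As for the remaining level, going from B3LYP-D3(BJ)/def2-SVP to ωB97M-V/def2-TZVP//B3LYP-D3(BJ)/def2-SVP, in electronic energy in the gas phase, lowers the barrier, counted from the reactant at its lowest located minimum, by 7.0 kcal/mol.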